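`COC(=O)[C:1]#[N+:5][N-:4]C.CN(C)C(=O)[C:2]#[CH:3]`

I begin with the groups. C1 carries the ester group. N4 carries a methyl group, and N5 stands between C1 and N4, with a positive formal charge on N5 and a negative one on N4. C2 carries the dimethylamide group, and C3 carries a hydrogen. Now I write the step out in full: `COC(=O)[C:1]#[N+:5][N-:4]C.CN(C)C(=O)[C:2]#[CH:3]>>COC(=O)[c:1]1[n:5][n:4](C)[c:2](C(=O)N(C)C)[cH:3]1`. The step drawn here, read from left to right, is a 1,3-dipolar cycloaddition of a nitrile imine to an alkyne. Two bonds form: C1-C3 and N4-C2. The product ring has five atoms: C1, N5, N4, C2 and C3. The amide therefore ends up beside the methyl-bearing nitrogen.

How high is the climb? From the structures one would expect a fast step. The forecaster reasoned that the dipole would carry a high-lying occupied orbital. The forecaster thought that carbonyl groups on both partners would form a mismatch and that this would raise the barrier. The forecaster judged that the dimethylamide group near N4 would add to the barrier. How far down does the step go? The forecaster argued that two pi bonds would be traded for two sigma bonds and that a high-energy dipole would become a stable ring. A strongly exothermic reaction should result.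

Now I need numbers, and I fix their meaning first. Unless something else is named, an energy here is an electronic energy at ωB97M-V/def2-TZVP on geometries from B3LYP-D3(BJ)/def2-SVP in the gas phase, and a barrier is counted from the separated molecules. The calculation arrives at a 3.3 kcal/mol barrier in electronic energy above the separated molecules at ωB97M-V/def2-TZVP//B3LYP-D3(BJ)/def2-SVP in the gas phase. Concerning the climb, the blind forecast of 12.0 kcal/mol for the barrier in electronic energy above the separated molecules at ωB97M-V/def2-TZVP//B3LYP-D3(BJ)/def2-SVP in the gas phase was 8.7 kcal/mol too high.

I take that electronic number as my base and change the kind of energy one step at a time. Zero-point energy is my first correction. That leaves a 4.0 kcal/mol barrier in electronic energy with zero-point energy above the separated molecules at ωB97M-V/def2-TZVP//B3LYP-D3(BJ)/def2-SVP in the gas phase. Enthalpy is the next kind. Here I have a 3.7 kcal/mol barrier in enthalpy above the separated molecules at ωB97M-V/def2-TZVP//B3LYP-D3(BJ)/def2-SVP in the gas phase. Free energy comes next, and the calculation reports a 17.0 kcal/mol barrier in free energy (harmonic, 1 atm) above the separated molecules at ωB97M-V/def2-TZVP//B3LYP-D3(BJ)/def2-SVP in the gas phase. The treatment of the low modes is the next choice. It yields a 17.9 kcal/mol barrier in free energy (low modes after Grimme, 1 atm) above the separated molecules at ωB97M-V/def2-TZVP//B3LYP-D3(BJ)/def2-SVP in the gas phase. One choice remains. The standard state of a free energy for dissolved species is a fixed concentration, unit molarity, whereas the gas convention fixes the pressure. On that footing I find a 15.1 kcal/mol barrier in free energy (harmonic, 1 M) above the separated molecules at ωB97M-V/def2-TZVP//B3LYP-D3(BJ)/def2-SVP in the gas phase. Both choices at once leave a 16.0 kcal/mol barrier in free energy (low modes after Grimme, 1 M) above the separated molecules at ωB97M-V/def2-TZVP//B3LYP-D3(BJ)/def2-SVP in the gas phase.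

So far I have counted from the separated molecules. The other zero is the complex of the two partners, the minimum at the reactant end of the path. From there the climb comes out as a 10.0 kcal/mol barrier in electronic energy above the complex of the two partners at ωB97M-V/def2-TZVP//B3LYP-D3(BJ)/def2-SVP in the gas phase. The same zero yields a 12.4 kcal/mol barrier in free energy (harmonic, 1 atm) above the complex of the two partners at ωB97M-V/def2-TZVP//B3LYP-D3(BJ)/def2-SVP in the gas phase. Counted from the complex of the two partners the barrier in electronic energy at B3LYP-D3(BJ)/def2-SVP in the gas phase is 8.7 kcal/mol higher than counted from the separated molecules. The depth of the complex is no sharp number here: in a double-zeta basis close partners borrow each other's basis functions, and that lowers both the complex and the transition state by a few kcal/mol against the separated molecules.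

Last, I ask where the step leads. The path has a reaction energy in electronic energy between the minima at the two ends of the path at B3LYP-D3(BJ)/def2-SVP in the gas phase that comes to -107.6 kcal/mol. The step carries a reaction energy in electronic energy between the minima at the two ends of the path at ωB97M-V/def2-TZVP//B3LYP-D3(BJ)/def2-SVP in the gas phase that comes to -111.0 kcal/mol. The two sides show a reaction energy in electronic energy between the separate, relaxed molecules of the two sides at ωB97M-V/def2-TZVP//B3LYP-D3(BJ)/def2-SVP in the gas phase that comes to -118.7 kcal/mol. The blind forecast of -72.0 kcal/mol for the reaction energy in electronic energy between the separate, relaxed molecules of the two sides at ωB97M-V/def2-TZVP//B3LYP-D3(BJ)/def2-SVP in the gas phase was 46.7 kcal/mol too high.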